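`c1cc([C:2]([CH:4]=[C:6]=[O:9])=[O:5])co1.[CH:3]#[CH:7]>>c1cc(-[c:2]2[cH:4][c:6](=[O:9])[cH:7][cH:3][o:5]2)co1`

`CC(=O)OC[C:2](=[O:5])[CH:4]=[C:6]=[O:9].[CH:3]#[CH:7]>>CC(=O)OC[c:2]1[o:5][cH:3][cH:7][c:6](=[O:9])[cH:4]1`

The two reactions drawn here belong to one class: read from left to right, each is a [4+2] cycloaddition of an alpha-oxoketene with an alkyne to a 4H-pyran-4-one.

Same in both: the partner is acetylene, with carbons C3 and C7, and the other molecule carries the same reacting chain. C2 is a ketone carbon, double-bonded to O5. It is joined to C4, which bears one hydrogen, and C4 is double-bonded to C6, the ketene carbon that holds O9. The labels line up across both reactions, so the bond changes get told once. Two bonds form, O5-C3 and C6-C7, and none breaks as drawn. O5-C2 drops to a single bond, C4-C6 drops to a single bond, C2-C4 rises to a double bond, and C3-C7 goes from triple to double.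

The one changed group sits on C2. In the 3-furyl member it is a five-membered ring with one oxygen, bonded to C2 through a ring carbon. In the acetoxymethyl member it is a methylene carbon bearing an acetate oxygen. C2 forms no new bond and breaks none, but it stands right next to O5, which takes a new bond. Each product is a six-membered ring with one ring oxygen and one ring ketone. The changed group stays on C2, and O9 stays on C6, across the ring from O5.

No structure is optimised anew for the other kind of energy: geometries and harmonic frequencies are those of B3LYP-D3(BJ)/def2-SVP; the level B3LYP-D3(BJ)/def2-SVP and the gas phase hold for every barrier here; a barrier means, for both members, the height above the separated molecules; gaps of 1.0 kcal/mol or less are left uncalled; for the free energies every molecule counts as an ideal gas at 1 atm and 298.15 K; at the saddle point the two molecules move as one: of two molecules' translation and rotation only one molecule's is left, and the free energy counts that loss where the electronic energy does not.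

In electronic energy the barrier is 14.4 kcal/mol for the 3-furyl member and 15.9 kcal/mol for the acetoxymethyl member: the two lie 1.5 kcal/mol apart, and the 3-furyl member has the lower barrier.

The 3-furyl member comes to a barrier of 25.8 kcal/mol in free energy, the acetoxymethyl member to one of 26.8 kcal/mol; at 1.0 kcal/mol apart the two are too close to call.

The change from electronic energy to free energy moves the 3-furyl member's barrier by +11.4 kcal/mol and the acetoxymethyl member's by +10.9 kcal/mol; the acetoxymethyl member's barrier less the 3-furyl member's makes a gap of +1.5 kcal/mol before the change and of +1.0 kcal/mol after, a move of 0.5 kcal/mol.

Across 299 counted pairs of 216 reactions in this class, the same change of the kind of energy moves a barrier by 12.7 kcal/mol in the median and a pair's gap by 0.5 kcal/mol, sizes without sign; eight of ten gaps move by 0.8 kcal/mol or less; where the gap is called in electronic energy, in 196 pairs, the order holds in free energy in 170, turns in none and is too close to call in 26; this pair is one of those counted.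

Should a further pair of this class come up, carry the gap over from electronic energy to free energy unchanged and allow 0.8 kcal/mol, which covers eight cases of ten; the barriers themselves move at least twice as far: 12.7 kcal/mol in the median against 0.5 kcal/mol; none of these numbers says how accurate the harmonic treatment is.

This pair's gap moves by 0.5 kcal/mol, within the 0.8 kcal/mol that eight of ten keep; the pair's order, called in electronic energy, comes too close to call in free energy.

How often such an estimate holds was counted on some computed cases of the class; for further cases it may hold less often.

The electronic barriers are better taken from ωB97M-V/def2-TZVP, which on the same geometries gives 22.6 kcal/mol for the 3-furyl member and 22.5 kcal/mol for the acetoxymethyl member. By those values the two barriers are too close to rank.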